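`OC[CH-:6][NH+:1]=[CH2:3].N[CH:7]=O`

Student: How high is the barrier of this step, and how far does the answer depend on the level that is asked?

Tutor: Begin with the ring in which the bonds change. At the saddle point the reacting atoms C6, N1, C3, C7 and H7 form a ring of five atoms. Read the two molecules to see what that ring has to do. In `OC[CH-:6][NH+:1]=[CH2:3]` N1 bears a formal positive charge, C6 bears a formal negative charge and carries the hydroxymethyl group, and C3 is a methylene end. In `N[CH:7]=O` C7 is the carbonyl carbon, bonded to H7 and to the amino group. The product is `N[C:7](=O)[CH2:3][NH:1][CH2:6]CO`. Two bonds form and one breaks: C3-C7 forms, C6-H7 forms, and C7-H7 breaks. The hydrogen leaves C7 and ends on C6, while C7 takes C3 as its new neighbour. C3-N1, drawn double in the reactant, drops to a single bond.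

The geometries were optimised at B3LYP-D3(BJ)/def2-SVP, and each other level is a single point on them. Two questions are open. How high is the barrier at each of the three levels? By how much does each of the other two levels shift it against the geometry's own?

A convention is needed now: what follows is electronic energy at B3LYP-D3(BJ)/def2-SVP in the gas phase wherever nothing else is named, with each barrier counted from the separated molecules. For the climb to this saddle point, with the saddle point and the minima on both sides kept as optimised at B3LYP-D3(BJ)/def2-SVP, the barrier in electronic energy above the separated molecules in the gas phase comes to 13.5 kcal/mol at B3LYP-D3(BJ)/def2-SVP, 19.7 kcal/mol at B3LYP/def2-SVP and 17.3 kcal/mol at M06-2X/def2-TZVP.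

Now the shifts, with the same basis set kept to begin with. According to the calculation, going from B3LYP-D3(BJ)/def2-SVP to B3LYP/def2-SVP//B3LYP-D3(BJ)/def2-SVP, in electronic energy in the gas phase, raises the barrier, counted from the separated molecules, by 6.2 kcal/mol. For the remaining level, going from B3LYP-D3(BJ)/def2-SVP to M06-2X/def2-TZVP//B3LYP-D3(BJ)/def2-SVP, in electronic energy in the gas phase, raises the barrier, counted from the separated molecules, by 3.8 kcal/mol.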